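Look at the reaction as drawn, `CC(C)=[C:3]=[O:6].O=[C:5]=[CH:2]C(F)(F)F>>CC(C)=[C:3]1[O:6][C:5](=O)[C@H:2]1C(F)(F)F`, and begin with the groups on and next to the labelled atoms. As drawn, from left to right, this step is a [2+2] cycloaddition of two ketenes to a 4-alkylidene beta-lactone (the diketene type). Take the left-hand molecule, dimethylketene, `CC(C)=[C:3]=[O:6]`. What is bonded to C3? One neighbour is a carbon that carries two methyl groups, joined to C3 by a double bond; the other neighbour is O6, also joined by a double bond. C3 bears no hydrogen. Now the partner, `O=[C:5]=[CH:2]C(F)(F)F`. What sits on C5? It has a double bond to an unlabelled oxygen and a double bond to C2. And on C2? One hydrogen and a trifluoromethyl group.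

Which atoms meet? C3 of the left-hand ketene meets C2 of its partner: C2-C3 forms, a new carbon-carbon bond. O6 of the left-hand ketene meets C5 of its partner: C5-O6 forms, a new carbon-oxygen bond. So two bonds form, and nothing breaks as drawn. What becomes of the double bonds between the labelled atoms? C2-C5 drops to a single bond, and C3-O6 drops to a single bond.

The product, `CC(C)=[C:3]1[O:6][C:5](=O)[C@H:2]1C(F)(F)F`, holds a new four-membered ring made of C2, C3, O6 and C5. C3 keeps its double bond to the carbon with the two methyl groups, now outside the ring. C5 keeps its carbonyl oxygen. C2 keeps its hydrogen and its trifluoromethyl group, and it is a stereocentre as drawn.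

Geometries from B3LYP-D3(BJ)/def2-SVP; on them electronic energies in the gas phase, barriers from the separated molecules. 23.7 kcal/mol at B3LYP-D3(BJ)/def2-SVP, 28.3 kcal/mol at B3LYP-D3(BJ)/def2-TZVP: this step's barrier moves by +4.6 kcal/mol between the two. For that change the class's median is +2.5 kcal/mol over 266 steps computed alike; eight of ten lie between +1.2 kcal/mol and +3.4 kcal/mol; this step lies over the upper end of that span. Add the class's median to a barrier at B3LYP-D3(BJ)/def2-SVP: in eight of ten or more of these steps the sum lay within 1.3 kcal/mol of the barrier at B3LYP-D3(BJ)/def2-TZVP; on a next step of the class allow for as much. Held against this step: the sum, 26.2 kcal/mol, lies 2.1 kcal/mol from the barrier at B3LYP-D3(BJ)/def2-TZVP, 28.3 kcal/mol: outside the allowance.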